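Which bonds have to be made and broken in `C=CC[N+:1](=[CH2:8])[O-:2].CC(=O)N[CH:6]=[CH2:4]>>C=CC[N:1]1[CH2:8][CH2:4][C@H:6](NC(C)=O)[O:2]1`? As drawn, from left to right, this step is a 1,3-dipolar cycloaddition of a nitrone to an alkene.

Two new bonds form, C8-C4 and O2-C6. No bond breaks as drawn: C8-N1 drops to a single bond, and C4-C6 drops to a single bond.

What is the nitrone? N1 carries a formal positive charge and has three neighbours: C8 through a double bond, O2 through a single bond, and the allyl group through a single bond. O2 carries the formal negative charge and has no other neighbour. C8 is a methylene end with two hydrogens. The allyl group has a carbon-carbon double bond of its own, and that bond is drawn the same on both sides of the reaction.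

What is the alkene? Its two ends differ. C4 is a methylene end with two hydrogens. C6 bears one hydrogen and the nitrogen of an acetylamino group, and that group is drawn the same on both sides.

Which end joins which? As drawn, C4 joins the carbon end of the nitrone, C8, and C6 joins its oxygen end, O2.

What shape does the transition state have? In the calculation it is endo, and at that saddle point the reacting atoms form a ring of five atoms.

What is new in the product? A saturated ring of five atoms holds N1, C8, C4, C6 and O2. N1 and O2 are neutral, and N1 keeps the allyl group. C6 now bears O2, one hydrogen and the acetylamino group, and it is drawn as a stereocentre of defined configuration.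

Both barriers are electronic energies in the gas phase, counted from the separated molecules, on geometries from B3LYP-D3(BJ)/def2-SVP. This step's barrier reads 12.9 kcal/mol at M06-2X/def2-TZVP and 11.9 kcal/mol at ωB97M-V/def2-TZVP, a move by -1.0 kcal/mol. Eight of ten of the 299 steps of its class computed alike show a move between -1.3 kcal/mol and -0.2 kcal/mol, with a median of -0.7 kcal/mol: this step lies inside that span. Add the class's median to a barrier at M06-2X/def2-TZVP: in eight of ten or more of these steps the sum lay within 0.6 kcal/mol of the barrier at ωB97M-V/def2-TZVP; on a next step of the class allow for as much. This step's own sum, 12.2 kcal/mol, misses its barrier at ωB97M-V/def2-TZVP by 0.3 kcal/mol: within the allowance; taken as it is, the barrier at M06-2X/def2-TZVP misses that at ωB97M-V/def2-TZVP by 1.0 kcal/mol; this step is one of the 299 steps counted.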